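At the reactant end of the path stands `C[CH2:4][C:9](=[O:3])/[C:6](O)=[CH:2]/N`, with every bond still as drawn. The methylene carbon C4 of the ethyl group is attached to the carbonyl carbon C9, which carries O3 and is joined to C6. C6 bears the hydroxyl group and is doubly bonded to C2, the carbon that holds the amino group. The product is `C[CH2:4][C@H:2](N)[C:6](O)=[C:9]=[O:3]`. Comparing the two drawings shows what has to happen. The ethyl group moves from one end of the three-carbon chain to the other: C4-C9 breaks and C4-C2 forms. The drawn double bond moves as well: C6-C2 drops to a single bond and C6-C9 rises to a double bond, so that C9, still doubly bonded to O3, ends as the middle atom of a cumulated unit. At the transition state C4, C9, C6 and C2 make up a four-membered ring, and O3 lies outside it.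

Three questions are open for this case. How high is the energy at the points where the migrating carbon stands between its two partners? Where in the course of the bond changes does the transition state lie? And what does the calculation show for the two bonds to C4 along the way?

Two conventions are needed for what comes next. For the energies, the level is B3LYP-D3(BJ)/def2-SVP in the gas phase and the energies are given in electronic energy, unless something else is named; a barrier is counted from the minimum at the reactant end of the path. For the bonds, by bond order is meant the Wiberg bond order in the IAO basis.

The place to look at the start of the stretch is C4 and its distances to C9 and to C2: at 1% of the stretch of the path in which the bonds change the electronic energy at B3LYP-D3(BJ)/def2-SVP in the gas phase is 55.5 kcal/mol above the minimum at the reactant end of the path, with C4-C2 at 2.49 Å (bond order 0.02), C4-C9 at 1.65 Å (0.90). The next thing to inspect is the same pair of distances in the middle of the stretch, where the ethyl group stands between the two ends of the chain. There, at 51% of that stretch the energy is 82.7 kcal/mol, with C4-C2 at 2.19 Å (bond order 0.44), C4-C9 at 2.15 Å (0.30).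

On the location of the saddle point, the transition state lies at 44% of the stretch of the path in which the bonds change, and judged by how far the bond changes have come, the transition state is central. As to the form of the profile, the path has a single stage; the calculation locates no intermediate between the two drawn structures.

For the two bonds to C4, what the calculation provides is the position at which each passes the midpoint of its own change. For the bond to the carbonyl carbon, C4-C9 reaches half of its change at 38% of the stretch of the path in which the bonds change. For the bond to the amino-bearing carbon, C4-C2 reaches half of its change at 55% of that stretch. These two positions are all that is available on the matter, and this discussion goes no further than them.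

There remains the height of the saddle point itself. The optimised path has an 83.6 kcal/mol barrier in electronic energy above the minimum at the reactant end of the path at B3LYP-D3(BJ)/def2-SVP in the gas phase. A single-point evaluation on the same geometries yields an 86.0 kcal/mol barrier in electronic energy above the minimum at the reactant end of the path at ωB97M-V/def2-TZVP//B3LYP-D3(BJ)/def2-SVP in the gas phase.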